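`FC(F)(F)c1ccc(-[c:4]2[n:3][n:9][n:6](-c3ccccc3)[n:5]2)cc1`

Let us stand at the board and read the substituents first. The ring carbon C4 carries a phenyl ring with a trifluoromethyl group at its para position. The ring nitrogen N6 carries a plain phenyl ring. Between C4 and N6 lie N3 and N9 on one side and N5 on the other, and none of these three nitrogens bears a substituent. The tetrazole ring has five atoms, one carbon and four nitrogens. The step we want to talk through is `FC(F)(F)c1ccc(-[c:4]2[n:3][n:9][n:6](-c3ccccc3)[n:5]2)cc1>>FC(F)(F)c1ccc([C:4]#[N+:5][N-:6]c2ccccc2)cc1.[N:3]#[N:9]`. As drawn, from left to right, this step is a loss of dinitrogen from a 2,5-disubstituted tetrazole to a nitrile imine.

Two bonds of the ring break, C4-N3 and N6-N9. N3 and N9 leave as dinitrogen, and C4, N5 and N6 remain as a chain bearing both aryl rings.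

The forecaster reasoned that the main cost would lie in cleaving two ring bonds and giving up the ring's stability. It thought the strong bond between N3 and N9 would repay part of that cost. The forecaster argued that N6-N9 should break ahead of C4-N3, since a nitrogen-nitrogen single bond should be the weaker bond. It reasoned that this order would let N6 share its developing charge with the phenyl ring. It expected the transition state to sit midway along the path, since cost and repayment should roughly balance. The forecaster expected one continuous stage with a single saddle point and no intermediate.

We fix our terms now: unless something else is named, an energy here is an electronic energy at B3LYP-D3(BJ)/def2-SVP in the gas phase, and a barrier is counted from the minimum at the reactant end of the path. Likewise, by bond order is meant the Wiberg bond order in the IAO basis.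

Let us keep our eyes on C4-N3 and N6-N9. 2% into the stretch of the path in which the bonds change, the electronic energy at B3LYP-D3(BJ)/def2-SVP in the gas phase stands at 10.9 kcal/mol above the minimum at the reactant end of the path; C4-N3 is 1.37 Å long (bond order 1.27), N6-N9 is 1.45 Å long (1.14).

Where does the transition state lie? The transition state lies at 61% of the stretch of the path in which the bonds change. The blind forecast that the transition state would be central does not hold: judged by how far the bond changes have come, the transition state is late.

At that saddle point we have a barrier of 39.0 kcal/mol in electronic energy above the minimum at the reactant end of the path at B3LYP-D3(BJ)/def2-SVP in the gas phase. Beside it stands a barrier of 48.0 kcal/mol in electronic energy above the minimum at the reactant end of the path at ωB97M-V/def2-TZVP//B3LYP-D3(BJ)/def2-SVP in the gas phase. As for the height of the climb, the blind forecast of 40.0 kcal/mol for the barrier in electronic energy above the minimum at the reactant end of the path at B3LYP-D3(BJ)/def2-SVP in the gas phase came out 1.0 kcal/mol too high, which counts as a hit.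

Do C4-N3 and N6-N9 change together or one after the other? The blind forecast that N6-N9 would change before C4-N3 along the path holds: along the path C4-N3 lags behind N6-N9. N6-N9 reaches half of its change at 28% of the stretch of the path in which the bonds change, and C4-N3 reaches half of its change at 56% of that stretch.

Turning to the profile as a whole, the blind forecast that the path would run in one stage holds: the path has a single stage.

Then we look at C4-N3 and N6-N9 once more. 100% into the stretch of the path in which the bonds change, the electronic energy at B3LYP-D3(BJ)/def2-SVP in the gas phase stands at 27.2 kcal/mol above the minimum at the reactant end of the path; C4-N3 is 2.42 Å long (bond order 0.07), N6-N9 is 2.54 Å long (0.06). At 100% of that stretch the path is not yet at its end: the energy there lies 8.4 kcal/mol above the minimum at the product end of the path. The calculation gives a reaction energy in electronic energy between the minima at the two ends of the path at B3LYP-D3(BJ)/def2-SVP in the gas phase that comes to 18.8 kcal/mol.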